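A: Here is the problem. Take `C=[C:2]([N:8]([C:5](C)=O)[NH2:1])[CH2:4]C>>C[CH3:4].[H]/[N:1]=[N+:8](\[C:5](C)=O)[C-:2]=C`. How high is the barrier of this step, and how long are the three forming and breaking bonds at the saddle point? The convention: unless something else is named, an energy here is an electronic energy at B3LYP-D3(BJ)/def2-SVP in the gas phase, and a barrier is counted from the minimum at the reactant end of the path.

B: Start from the drawing. Which bonds must change?

A: The ethyl group hangs on C2 through C4. In the products it leaves as ethane, carrying H1, which began on N1. So C4-C2 breaks, N1-H1 breaks and C4-H1 forms. The atoms C2, N8, N1, H1 and C4 make up a ring of five at the transition state; C5, the acyl carbon on N8, stands outside it.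

B: What is left behind?

A: A species drawn with a positive N8, a negative C2 and a double bond between N8 and N1.

B: Then the energy question. What does the climb cost?

A: The calculation finds a barrier in electronic energy above the minimum at the reactant end of the path at B3LYP-D3(BJ)/def2-SVP in the gas phase that comes to 94.1 kcal/mol.

B: And where does the path end?

A: The products lie at a 70.6 kcal/mol reaction energy in electronic energy between the minima at the two ends of the path at B3LYP-D3(BJ)/def2-SVP in the gas phase.

B: Where along the path does the saddle point stand, and does the path show any intermediate?

A: In the calculation, this is a late transition state, and the path has a single stage.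

B: Now the geometry. Where is H1 between N1 and C4, and how wide is the gap from C4 to C2?

A: The optimised structure has C4-H1 at 1.31 Å and C4-C2 at 2.31 Å and N1-H1 at 1.40 Å at the transition state.

B: Which atoms move in the imaginary mode?

A: The mode is a single imaginary frequency of 1396i cm-1. Within it, N1-H1 makes up 50% of the stretching of the three forming and breaking bonds in the imaginary mode, C4-H1 makes up 49% of the stretching of the three forming and breaking bonds in the imaginary mode, and C4-C2 makes up 1% of the stretching of the three forming and breaking bonds in the imaginary mode.

In short: a barrier of 94.1 kcal/mol in electronic energy above the minimum at the reactant end of the path at B3LYP-D3(BJ)/def2-SVP in the gas phase; C4-H1 at 1.31 Å and C4-C2 at 2.31 Å and N1-H1 at 1.40 Å at the transition state.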